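The forecaster thought of a sigmatropic shift, a trimethylsilyl group sliding around a five-membered ring. You can follow that idea in the drawn reaction, `C[Si:5](C)(C)[C@@H:1]1[CH:3]=[CH:7][CH:2]=[C:8]1Cl>>C[Si:5](C)(C)[C@:8]1(Cl)[CH:1]=[CH:3][CH:7]=[CH:2]1`. What do you see in the reactant, `C[Si:5](C)(C)[C@@H:1]1[CH:3]=[CH:7][CH:2]=[C:8]1Cl`? Si5 is bonded to C1, the saturated ring carbon. Chlorine stands on C8, the ring neighbour of C1, and the ring has its double bonds at C7-C3 and C8-C2.

What has to happen on the way to the product, `C[Si:5](C)(C)[C:8]1(Cl)[CH:1]=[CH:3][CH:7]=[CH:2]1`? Si5-C1 breaks and Si5-C8 forms. C1-C3 rises to a double bond, and C2-C7 rises to a double bond. C8-C2 drops to a single bond, and C7-C3 drops to a single bond. C8 ends up as the saturated ring carbon, carrying both silicon and chlorine.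

You have no computer yet, so stay with the forecaster for a moment. What can you reason from the drawing alone? The forecaster reasoned that a large, polarizable silicon would be comfortable shared between two ring carbons. It thought that this comfort should make the shift easy. And what about the chlorine? The forecaster argued that the chlorine should enjoy conjugation with the diene in the reactant. It thought the saturated carbon of the product a less comfortable place for chlorine beside the silyl group. The product would then lie above the reactant, and the chlorine should add a little to the barrier. The forecaster guessed a single figure for the barrier with that addition in it.

And the transition state? Silicon should stand roughly midway between C1 and C8, with both partial bonds stretched beyond a normal single bond. The forecaster reasoned that the bond to C8 should be marginally the shorter of the two, since the product was expected to be the less stable end. It concluded that the transition state would be central.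

Now turn to the calculation. How high is the climb? For everything that comes next, energies are given in electronic energy with zero-point energy at ωB97M-V/def2-TZVP//B3LYP-D3(BJ)/def2-SVP in the gas phase, unless something else is named, and a barrier is counted from the minimum at the reactant end of the path. Look across the methods: keeping the structures of the saddle point and of the minima on both sides as B3LYP-D3(BJ)/def2-SVP gave them, the barrier in electronic energy with zero-point energy above the minimum at the reactant end of the path in the gas phase is 18.8 kcal/mol at B3LYP-D3(BJ)/def2-SVP, 19.9 kcal/mol at B3LYP/6-31G(d), 19.0 kcal/mol at B3LYP-D3(BJ)/6-31G(d), 19.5 kcal/mol at ωB97X-D/def2-SVP and 17.6 kcal/mol at ωB97M-V/def2-TZVP. The blind forecast of 16.0 kcal/mol for the barrier in electronic energy with zero-point energy above the minimum at the reactant end of the path at ωB97M-V/def2-TZVP//B3LYP-D3(BJ)/def2-SVP in the gas phase was 1.6 kcal/mol too low, which counts as a hit.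

And where does the path end? Next comes a 3.6 kcal/mol reaction energy in electronic energy with zero-point energy between the minima at the two ends of the path at ωB97M-V/def2-TZVP//B3LYP-D3(BJ)/def2-SVP in the gas phase.

What does the saddle point look like? Start at C1. The reactant has Si5-C1 measuring 1.95 Å at the reactant end of the path, and the saddle point has Si5-C1 measuring 2.22 Å at the transition state. The forecast of 2.36 Å for Si5-C1 was 0.14 Å too long, which counts as a hit. Now go to the other side of the shift. The product has Si5-C8 measuring 1.96 Å at the product end of the path, and the saddle point has Si5-C8 measuring 2.27 Å at the transition state. The forecast of 2.30 Å for Si5-C8 was 0.03 Å too long, which counts as a hit. Put the two distances side by side: Si5-C1 at the transition state, 2.22 Å, is shorter than Si5-C8, 2.27 Å. The forecaster's guess that the bond to C8 would be marginally the shorter does not hold.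

Turn next to the bonding itself, where bond orders are Wiberg bond orders in the IAO basis and charges are IAO charges, at B3LYP-D3(BJ)/def2-SVP. The two silicon contacts show Si5-C1 with a bond order of 0.39 at the transition state and Si5-C8 with a bond order of 0.33. The ring has C1-C3 with a bond order of 1.33 and C2-C7 with a bond order of 1.41. On the remaining two ring bonds you read C8-C2 with a bond order of 1.36 and C7-C3 with a bond order of 1.46.

What about the charges? The migrating atom shows Si5 with a charge of 1.12 e at the reactant end of the path and Si5 with a charge of 1.14 e at the transition state. For the carbon that gives up silicon you have C1 with a charge of -0.37 e at the reactant end of the path and C1 with a charge of -0.26 e at the transition state. For the carbon that takes it up you have C8 with a charge of -0.03 e at the reactant end of the path and C8 with a charge of -0.10 e at the transition state.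

How far has each silicon bond come? Si5-C1 has made 50% of its change in bond order, and Si5-C8 has made 43% of its change in bond order. The two forming and breaking bonds have made 46% of their change in bond order on average. Along the path Si5-C1 and Si5-C8 change together, and along the path the bonds change in one stage. As for the place of the saddle point on the path, the blind forecast that the transition state would be central holds: this is a central transition state.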